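`CC(C)/[CH:9]=[S+:1]/[O-:4].FC(F)(F)[C:7]#[CH:3]>>CC(C)[C@H:9]1[S:1][O:4][C:7](C(F)(F)F)=[CH:3]1`

`Fc1cc(F)cc(/[CH:9]=[S+:1]/[O-:4])c1.FC(F)(F)[C:7]#[CH:3]>>Fc1cc(F)cc([C@@H:9]2[S:1][O:4][C:7](C(F)(F)F)=[CH:3]2)c1`

Each of the two reactions drawn here, read from left to right, is a 1,3-dipolar cycloaddition of a sulfine (a thiocarbonyl oxide) to an alkyne.

Only one thing changes between the two drawings: the group on C9, which is an isopropyl group in the isopropyl member and a 3,5-difluorophenyl ring in the 3,5-difluorophenyl member. The rest of the drawing is common to both. The sulfine is a three-atom unit. C9 is double-bonded to S1, S1 carries a positive charge, and O4 is singly bonded to S1 and carries a negative charge. C9 also bears one hydrogen. The partner in both members is a terminal alkyne: C7 is triple-bonded to C3, C3 carries a hydrogen, and C7 carries a trifluoromethyl group.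

Two bonds form, C9-C3 and O4-C7, joining the two ends of the sulfine to the two alkyne carbons. C9-S1 drops to a single bond, and C3-C7 goes from a triple bond to the double bond of the new ring. The changed group sits directly on a reacting atom: C9 is the sulfine carbon that forms the new bond to C3. The product of each member is a neutral five-membered ring, running C9, S1, O4, C7, C3 and back to C9, with sulfur and oxygen bonded to each other. In that ring, C9 carries four single bonds: to its hydrogen, the changed group, S1 and C3.

A barrier means, for both members, the height above the separated molecules; the numbers compared are electronic energies in the gas phase; at 1.0 kcal/mol or less a gap counts as too close to call; the energies at both levels rest on the geometries optimised at B3LYP-D3(BJ)/def2-SVP.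

At B3LYP-D3(BJ)/def2-SVP the calculation gives 9.2 kcal/mol for the isopropyl member and 8.5 kcal/mol for the 3,5-difluorophenyl member, a gap of 0.7 kcal/mol: too close to call.

The isopropyl member's barrier stands at 19.2 kcal/mol and the 3,5-difluorophenyl member's at 17.4 kcal/mol at ωB97M-V/def2-TZVP, a gap of 1.8 kcal/mol with the 3,5-difluorophenyl member as the lower.

Going from B3LYP-D3(BJ)/def2-SVP to ωB97M-V/def2-TZVP, the barrier of the isopropyl member moves by +10.0 kcal/mol, that of the 3,5-difluorophenyl member by +8.9 kcal/mol; the gap between the two, counted as the 3,5-difluorophenyl member's barrier less the isopropyl member's, changes from -0.7 kcal/mol to -1.8 kcal/mol, by 1.1 kcal/mol.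

Taking the counted pairs of the class together, 562 pairs of 457 reactions, a barrier's move has a median size of 10.3 kcal/mol, a gap's move one of 0.5 kcal/mol, and eight of ten gaps move by no more than 1.1 kcal/mol; the order that is called at B3LYP-D3(BJ)/def2-SVP, in 276 pairs, stands at ωB97M-V/def2-TZVP in 214, is turned round in none and is too close to call in 62; this pair is among those counted.

With a further pair of the class in view, the gap at B3LYP-D3(BJ)/def2-SVP stands for the gap at ωB97M-V/def2-TZVP, give or take 1.1 kcal/mol in eight cases of ten; a barrier by itself moves by 10.3 kcal/mol in the median, at least twice as far as a gap (0.5 kcal/mol); how true either level is lies outside these numbers.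

This pair's gap moves by 1.1 kcal/mol, within the allowance of 1.1 kcal/mol; too close to call at B3LYP-D3(BJ)/def2-SVP, the pair's order is called at ωB97M-V/def2-TZVP: the 3,5-difluorophenyl member has the lower barrier.

How often such an estimate holds was counted on some computed cases of the class; for further cases it may hold less often.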